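`CCC[C:7]1=[CH:8][C@@H:1](C)[S:6](=O)(=O)[CH2:3]1`

C1-S6 and C3-S6 break, C1-C8 rises to a double bond, C7-C3 rises to a double bond, and C8-C7 drops to a single bond. That is the whole list for this step: five bonds change, and no new connection appears between atoms that were apart in the reactant.

Notes to self on the reactant: it is `CCCC1=C[C@@H](C)S(=O)(=O)C1`, labelled `CCC[C:7]1=[CH:8][C@@H:1](C)[S:6](=O)(=O)[CH2:3]1`. It is a five-membered ring with one sulfur and four carbons, and the sulfur carries two oxo groups. Walking round the ring: S6 is bonded to C1 and to C3, C1 to C8, C8 to C7, and C7 back to C3. The ring's drawn double bond lies between C7 and C8. C1 carries a methyl group and one hydrogen, and it is the molecule's stereocentre. C8 carries one hydrogen. C7 carries a straight propyl group. C3 is a methylene with two hydrogens.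

Now the products. The sulfur leaves with both its oxygens as sulfur dioxide, `O=S=O`. The carbons stay in one piece as the open diene `C=C(/C=C/C)CCC`, labelled `CCC[C:7](/[CH:8]=[CH:1]/C)=[CH2:3]`, whose diene chain runs C3, C7, C8, C1. C3 is now the terminal methylene and keeps its two hydrogens. The propyl group stays on C7, an inner diene carbon right beside that methylene. C8 is the other inner carbon and still has its one hydrogen. The methyl group stays on C1, at the other end of the diene, and C1 is no stereocentre in the product. As drawn, the methyl group and C7 stand trans across the double bond at C1.

36 reactions that we have computed ourselves make up a card of this reaction's class: each, as drawn, a cheletropic loss of sulfur dioxide from a 3-sulfolene to a diene, each with a path that joins its two ends; all of them are computed here along the path that forms the new stereogenic double bond in the (E) form, start from a 3-sulfolene with groups at position 2 or 5 and at position 3 or 4, and vary in the group on a double-bond carbon of 3-sulfolene, with a fixed methyl group on the saturated ring carbon on the far side of the double bond. Energies are electronic energies at ωB97M-V/def2-TZVP//B3LYP-D3(BJ)/def2-SVP in the gas phase; a barrier counts from the minimum at the reactant end of the path. On the card the middle eight tenths of the barriers run from 31.3 kcal/mol to 33.3 kcal/mol, around a median of 32.4 kcal/mol. Tried on its own members, each left out in turn, the median of the others misses the calculated barrier by 0.7 kcal/mol on the mean; 97% of these estimates lie within two kcal/mol. The card's estimate for this reaction, made without it, comes to 32.4 kcal/mol. Its calculated barrier is 33.3 kcal/mol. Among the card's barriers this one lies at the upper edge of the span that holds eight of ten. At 0.9 kcal/mol too low, the estimate's miss is about as large as the card's mean error of 0.7 kcal/mol. At the saddle point, C1-S6: between 2.42 Å and 2.48 Å in eight of ten of the card's reactions, 2.45 Å by the card's estimate, 2.48 Å in the calculation; C3-S6: between 2.10 Å and 2.20 Å in eight of ten of the card's reactions, 2.14 Å by the card's estimate, 2.14 Å in the calculation. Judged by how far the bond changes have come, the transition state is central.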